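Let us start at the reactant end of the path, where you have nothing but the drawn molecule `C[O:9][CH2:2][C:3](C)(N)[CH:4](C)C` to look at. Read its connections with me. O9 carries a methyl group and is bonded to the methylene carbon C2. C2 is bonded to C3, the carbon that bears a methyl group and the amino group. C3 in turn holds C4, the carbon of the isopropyl group. Now look at the product, `C[O:9][C:3](C)(N)[CH2:2][CH:4](C)C`. What is different? O9 sits on C3, and C4 sits on C2. The methoxy group and the isopropyl group have swapped places across the C2-C3 link, which is there on both sides of the arrow.

Count the changes. C3-C4 breaks and C2-O9 breaks; C4-C2 forms and C3-O9 forms. That makes two bonds lost and two bonds made, and the reacting atoms C2, C3, C4 and O9 form a ring of four atoms at the transition state.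

What is open? You can ask how high the barrier is, where on the path the transition state lies, and whether the four bonds change side by side or one by one. To follow a bond you need a yardstick: by bond order is meant the Wiberg bond order in the IAO basis. You also need a convention for the energies: barriers are counted from the minimum at the reactant end of the path; unless something else is named they are given in electronic energy, in the gas phase, at B3LYP-D3(BJ)/def2-SVP.

Now walk along the path and stop at a point where all four contacts of the ring deserve a look. Here is the molecule: 26% into the stretch of the path in which the bonds change, the electronic energy at B3LYP-D3(BJ)/def2-SVP in the gas phase stands at 71.2 kcal/mol above the minimum at the reactant end of the path; C4-C2 is 2.29 Å long (bond order 0.16), C3-O9 is 2.44 Å long (0.03), C3-C4 is 2.20 Å long (0.49), C2-O9 is 1.78 Å long (0.63).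

Where is the top from here? In the calculation, the transition state lies at 39% of the stretch of the path in which the bonds change. How high is it? The path's own summit stands as an 82.3 kcal/mol barrier in electronic energy above the minimum at the reactant end of the path at B3LYP-D3(BJ)/def2-SVP in the gas phase. On the same geometries the second method returns an 88.0 kcal/mol barrier in electronic energy above the minimum at the reactant end of the path at ωB97M-V/def2-TZVP//B3LYP-D3(BJ)/def2-SVP in the gas phase.

Does the ring change in separate acts? The computed profile says that along the path the bonds change in one stage. What about the sequence within it? Take the two bonds to oxygen: along the path C3-O9 lags behind C2-O9. Take the two bonds being made: along the path C3-O9 lags behind C4-C2.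

Keep your eye on O9 and C3, then, as you go to the product end of the stretch. Look at what separates them there, and at what C4 and C2 have become: 99% into the stretch of the path in which the bonds change, the electronic energy at B3LYP-D3(BJ)/def2-SVP in the gas phase stands at 17.6 kcal/mol above the minimum at the reactant end of the path; C4-C2 is 1.53 Å long (bond order 0.98), C3-O9 is 1.73 Å long (0.71), C3-C4 is 2.57 Å long (0.00), C2-O9 is 2.37 Å long (0.02).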